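`CCC[C:5]1=[CH:1][C:9](=[O:6])[C:7](=[O:3])[O:10]1>>CCC[C:5]([CH:1]=[C:9]=[O:6])=[O:10].[C-:7]#[O+:3]`

`FC(F)[C:5]1=[CH:1][C:9](=[O:6])[C:7](=[O:3])[O:10]1>>FC(F)[C:5]([CH:1]=[C:9]=[O:6])=[O:10].[C-:7]#[O+:3]`

The pair shown is made of two reactions of a single class: from left to right as drawn, a loss of carbon monoxide from a furan-2,3-dione to an alpha-oxoketene each time.

Strip off one substituent and the propyl member and the difluoromethyl member are the same job: the left-hand side of each is one five-membered ring, made of C5, C1, C9, C7 and O10, and the right-hand side of each is two molecules, carbon monoxide and an open chain. On the left, a double bond joins C5 and C1, C9 carries O6 as a ketone, C7 carries O3 as a second carbonyl, and O10 links C5 to C7. On the right, C7 and O3 make up the carbon monoxide. The open chain runs from O10 through C5 and C1 to C9 and O6, with a ketone at C5 and a ketene at C9. Two bonds are gone: O10-C7 and C7-C9 break. O10-C5 rises to a double bond, C1-C5 drops to a single bond, C9-C1 rises to a double bond, and C7-O3 rises to a triple bond. The one group that changes is the substituent on C5: propyl in the propyl member, difluoromethyl in the difluoromethyl member. It sits on C5 on both sides, a ring carbon on the left and the ketone carbon on the right. C5 is itself an atom whose bonds change, and it stands next to O10, one end of the broken O10-C7.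

Right-hand side less left-hand side, taken between the separate, relaxed molecules of the two sides: that is either member's reaction energy; the same structures, those optimised in the gas phase, are used in both media; neither the kind of energy nor the level changes: each number is an electronic reaction energy at B3LYP-D3(BJ)/def2-SVP; two reaction energies within 1.0 kcal/mol of each other are too close to call; otherwise the more negative one is named as the lower. The propyl member has a reaction energy of 21.3 kcal/mol in the gas phase, the difluoromethyl member one of 16.5 kcal/mol; the difference comes to 4.8 kcal/mol, and the lower value belongs to the difluoromethyl member. Taken in a conductor-like polarizable continuum model of toluene, the reaction energy is 22.3 kcal/mol in the propyl member's case and 17.3 kcal/mol in the difluoromethyl member's: a difference of 5.0 kcal/mol, and the difluoromethyl member lies lower. Subtracting the propyl member's reaction energy from the difluoromethyl member's gives the energy of a formal exchange: the difluoromethyl member's reaction forwards, the propyl member's backwards. The step from the gas phase to the conductor-like model of toluene changes the reaction energy of the propyl member by +1.0 kcal/mol and that of the difluoromethyl member by +0.8 kcal/mol: the difference goes from -4.8 kcal/mol to -5.0 kcal/mol, a change of 0.2 kcal/mol. The count for this class covers 341 pairs built from 235 reactions: a pair's difference changes by a median of 0.2 kcal/mol, against 0.9 kcal/mol for a reaction energy alone, both as sizes; in eight pairs out of ten the change is 0.5 kcal/mol or less; of 196 pairs with a lower member in the gas phase, that member is still the lower in the conductor-like model of toluene in 190, the other one in none, and the call is too close in 6; this pair was itself counted. If the pair is a new one of this class, take the difference as it stands in the gas phase and use that value in the conductor-like model of toluene: eight pairs out of ten stay within 0.5 kcal/mol; of the 196 ranked pairs the ranking survives in 190; one reaction energy alone shifts by 0.9 kcal/mol in the median, at least double the 0.2 kcal/mol of a difference; whether the continuum model is right in itself, these counts do not say. The rule, applied to this pair, misses by 0.2 kcal/mol, within the 0.5 kcal/mol allowed; and the difluoromethyl member keeps the lower reaction energy from the gas phase to the conductor-like model of toluene.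

How often such an estimate holds was counted on some computed cases of the class; for further cases it may hold less often.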